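In `c1(ccccc1)Cn1cnc2c1ncnc2[CH:7]=[CH2:6].C[CH:4]C>>C(n1c2ncnc([CH:7][CH2:6][CH:4](C)C)c2nc1)c1ccccc1`, C6 is the methylene end of a vinyl group, and C7 next to it is bonded to a carbon of a fused ring system with four ring nitrogens, one of them carrying a benzyl group. C4 is the radical carbon of the isopropyl radical and bears two methyl groups. The change drawn is an addition of a carbon radical at the unsubstituted end of a vinyl arene. C6-C4 forms and C6-C7 becomes a single bond; the product carries its unpaired electron on C7.

The forecaster reasoned that trading a pi bond for a stronger single bond should release energy and that the new radical should be well stabilised. The transition state should therefore come early. The forecaster judged the ring system strongly electron-poor and the isopropyl radical fairly nucleophilic, and it expected this polar match to lower the barrier against that of a simple styrene. The two methyl groups should add only a small penalty at the open methylene. The forecaster assumed that the attraction holding the two partners together would add to the barrier. The forecaster pictured a long forming bond at the saddle point, like those of alkyl radical additions to activated alkenes.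

The optimised transition state has C6-C4 measuring 2.39 Å at the saddle point, beside a C6-C7 separation of 1.35 Å at the transition state. The forecast of 2.32 Å for C6-C4 is 0.07 Å shorter than the calculated value. On the two sides of the step the structures have C6-C7 measuring 1.33 Å at the path's start and C6-C7 measuring 1.48 Å in the path's last minimum, with C6-C4 at 1.55 Å at the product end of the path.

How high is the climb? A neural network potential named OrbMol v2 provided both geometries and energies. Barriers count from the two partners' complex, as gas-phase electronic energy. The climb comes out as a barrier of 5.6 kcal/mol. The blind forecast of 6.0 kcal/mol for the barrier lies 0.4 kcal/mol over the calculated value. The step as drawn comes with a reaction energy of -29.4 kcal/mol from the first minimum to the last. The start is one located arrangement of the partners, in one conformer, which need not be the lowest. The potential stands in for ωB97M-V in def2-TZVPD.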